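`C[C:9](=[CH2:5])[CH:7]=[O:3].C1[CH:6]=[CH:8]1`

Two bonds have to be made: C5-C6 forms, and O3-C8 forms. No bond of the drawn structures breaks outright. The partners are `C[C:9](=[CH2:5])[CH:7]=[O:3]` and `C1[CH:6]=[CH:8]1`, and what comes out is `C[C:9]1=[CH:7][O:3][C@@H:8]2C[C@@H:6]2[CH2:5]1`.

What happens to the bonds in between? In the aldehyde partner, C5-C9 drops to a single bond, C7-O3 drops to a single bond, and C9-C7 rises to a double bond. In the three-membered ring, C6-C8 drops to a single bond. The methyl group stays on C9, and the methylene carbon of the small ring stays joined to C6 and C8.

What does the product look like as drawn? C6 and C8 are shared by two rings, so a three-membered ring is fused to a new ring that holds the oxygen.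

How are the reacting atoms arranged at the saddle point? They form a ring of six atoms there, O3, C7, C9, C5, C6 and C8, and the approach is endo. The geometry of this saddle point, and of the minima on both sides, was optimised at B3LYP-D3(BJ)/def2-SVP in the gas phase; every other level named below is a single point on those structures.

How high is the barrier, and how does the number depend on the level that is asked? A convention is needed before any energy is named: energies are given in electronic energy at B3LYP-D3(BJ)/def2-SVP in the gas phase, unless something else is named, and a barrier is counted from the separated molecules.

At the geometry's own level, the calculation finds an 8.4 kcal/mol barrier in electronic energy above the separated molecules at B3LYP-D3(BJ)/def2-SVP in the gas phase. With the other basis set the same saddle point has a 7.9 kcal/mol barrier in electronic energy above the separated molecules at B3LYP-D3(BJ)/6-31G(d)//B3LYP-D3(BJ)/def2-SVP in the gas phase.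

What do the remaining levels say of the climb? One of them yields a 13.5 kcal/mol barrier in electronic energy above the separated molecules at M06-2X/6-311+G(d,p)//B3LYP-D3(BJ)/def2-SVP in the gas phase. Next comes a 14.5 kcal/mol barrier in electronic energy above the separated molecules at M06-2X/def2-TZVP//B3LYP-D3(BJ)/def2-SVP in the gas phase. The list of barriers closes with a 14.7 kcal/mol barrier in electronic energy above the separated molecules at ωB97M-V/def2-TZVP//B3LYP-D3(BJ)/def2-SVP in the gas phase.

How is the energy of the whole step placed? The optimisation level has a -54.9 kcal/mol reaction energy in electronic energy between the separate, relaxed molecules of the two sides at B3LYP-D3(BJ)/def2-SVP in the gas phase, and its companion has a -54.5 kcal/mol reaction energy in electronic energy between the separate, relaxed molecules of the two sides at B3LYP-D3(BJ)/6-31G(d)//B3LYP-D3(BJ)/def2-SVP in the gas phase. Then there is a -53.5 kcal/mol reaction energy in electronic energy between the separate, relaxed molecules of the two sides at M06-2X/6-311+G(d,p)//B3LYP-D3(BJ)/def2-SVP in the gas phase. The next level gives a -53.4 kcal/mol reaction energy in electronic energy between the separate, relaxed molecules of the two sides at M06-2X/def2-TZVP//B3LYP-D3(BJ)/def2-SVP in the gas phase. The remaining entry is a -53.4 kcal/mol reaction energy in electronic energy between the separate, relaxed molecules of the two sides at ωB97M-V/def2-TZVP//B3LYP-D3(BJ)/def2-SVP in the gas phase.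

Which way, and by how much, is the barrier shifted against the geometry's own level? Taking the levels in the same order: set against B3LYP-D3(BJ)/def2-SVP, B3LYP-D3(BJ)/6-31G(d)//B3LYP-D3(BJ)/def2-SVP moves the barrier, counted from the separated molecules, by 0.4 kcal/mol, which counts as about the same, both in electronic energy in the gas phase. Set against B3LYP-D3(BJ)/def2-SVP, M06-2X/6-311+G(d,p)//B3LYP-D3(BJ)/def2-SVP raises the barrier, counted from the separated molecules, by 5.1 kcal/mol, both in electronic energy in the gas phase. Set against B3LYP-D3(BJ)/def2-SVP, M06-2X/def2-TZVP//B3LYP-D3(BJ)/def2-SVP raises the barrier, counted from the separated molecules, by 6.1 kcal/mol, both in electronic energy in the gas phase. Set against B3LYP-D3(BJ)/def2-SVP, ωB97M-V/def2-TZVP//B3LYP-D3(BJ)/def2-SVP raises the barrier, counted from the separated molecules, by 6.3 kcal/mol, both in electronic energy in the gas phase.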